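Student: How close can somebody come to the transition state of this fragmentation from the drawn structures alone, and what does the calculation give?

The forecaster could see the structures, the list of bonds that change, the level and the medium. It could see no number of the calculation. The reaction is `C1C[C:7]1([C:8]#[CH:6])[CH2:9][CH3:5]>>[CH2:5]=[CH2:9].C1C[C:7]1=[C:8]=[CH2:6]`. The reactant `[CH:6]#[C:8][C:7]1([CH2:9][CH3:5])CC1` carries an ethyl group and an ethynyl group on one carbon of a three-membered ring, C7. H5 sits on the methyl carbon C5, and C6 is the terminal carbon of the triple bond. In the step C6-H5 forms, C5-H5 breaks and C9-C7 breaks. C5 and C9 leave as `[CH2:5]=[CH2:9]`, and what remains is `[CH2:6]=[C:8]=[C:7]1CC1`. The reacting atoms C5, C9, C7, C8, C6 and H5 make up a ring of six atoms at the transition state.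

Now the forecast. The forecaster reasoned that handing a hydrogen to a triple bond should be hard, because the linear unit would have to bend to reach H5. It also reasoned that the product, with a cumulated double bond on the small ring, should lie above the reactant, and that the transition state would already feel part of that cost. From these two points it expected a high barrier. For the geometry, the forecaster pictured H5 roughly midway between C5 and C6, so that C5-H5 should be stretched but still within bonding range. The forecaster thought that C9-C7 would already be clearly extended. Weighing stretched bonds against the energy of the product, the forecaster judged that the transition state would lie in the middle of the path.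

Next, what the calculation gives, starting with geometry. The reactant has C5-H5 measuring 1.10 Å at the reactant end of the path and C9-C7 measuring 1.53 Å. The saddle point shows C6-H5 at 1.25 Å and C5-H5 at 1.53 Å and C9-C7 at 2.08 Å at the transition state, with a single imaginary frequency of 813i cm-1. According to the calculation, the path runs in one stage.

To say how far each bond has changed we need a convention: bond orders are Wiberg bond orders in the IAO basis and charges are IAO charges, at B3LYP-D3(BJ)/def2-SVP. For the two bonds to hydrogen the calculation gives a C6-H5 bond order of 0.58 at the transition state and a C5-H5 bond order of 0.34. For the carbon-carbon bond it gives a C9-C7 bond order of 0.45. By the calculation, on average the three forming and breaking bonds stand at 61% of their change in bond order. The changes are spread evenly enough to yield a synchronicity of 0.95 at the transition state.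

Then the energies, again with a convention: energies are given in electronic energy at ωB97M-V/def2-TZVP//B3LYP-D3(BJ)/def2-SVP in the gas phase, unless something else is named, and a barrier is counted from the minimum at the reactant end of the path. The calculation finds a barrier of 68.3 kcal/mol in electronic energy above the minimum at the reactant end of the path at ωB97M-V/def2-TZVP//B3LYP-D3(BJ)/def2-SVP in the gas phase. For the whole step it finds a reaction energy of 34.9 kcal/mol in electronic energy between the minima at the two ends of the path at ωB97M-V/def2-TZVP//B3LYP-D3(BJ)/def2-SVP in the gas phase.

Now the guesses, one by one. On the breaking bond to hydrogen: the blind forecast of 1.38 Å for C5-H5 at the transition state came out 0.15 Å too short, which counts as a hit. On the breaking carbon-carbon bond: the forecast of 2.10 Å for C9-C7 came out 0.02 Å too long, which counts as a hit. On the place of the saddle point along the path: the blind forecast that the transition state would be central does not hold: the transition state is late. On the energy: the blind forecast of 60.0 kcal/mol for the barrier in electronic energy above the minimum at the reactant end of the path at ωB97M-V/def2-TZVP//B3LYP-D3(BJ)/def2-SVP in the gas phase came out 8.3 kcal/mol too low.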